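Which bonds change in `CC(C)(C)O[C@:5]1(C)[CH:4]=[CH:3][CH2:6]1>>CC(C)(C)O/[C:5](C)=[CH:4]/[CH:3]=[CH2:6]`, and how high is the barrier of this step?

C5-C6 has to break, C5-C4 and C3-C6 each rise to a double bond, and C4-C3 drops to a single bond. No bond forms between atoms that were apart, so the whole change runs among the carbons of one ring.

The reactant `CC(C)(C)O[C@:5]1(C)[CH:4]=[CH:3][CH2:6]1` is a cyclobutene: a ring of four carbons holding one double bond. Going round it, C5 is joined to C4, C4 is double-bonded to C3, C3 is joined to the methylene carbon C6, and C6 is joined to C5. As drawn, C5 carries four different groups: the tert-butoxy oxygen, a methyl group, C4 and C6. It is the one ring carbon with no hydrogen.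

Take away the link between C5 and C6 and the ring is gone: the ring carbons become an open chain that runs C5, C4, C3, C6. In the product, C5 is double-bonded to C4 and C6 to C3, while C4 and C3 are joined by a single bond. The product `[CH2:6]=[CH:3]/[CH:4]=[C:5](\C)OC(C)(C)C` is a conjugated diene with a methylene end at C6 and, at C5, the methyl and tert-butoxy groups. It is drawn as one of the two double-bond isomers at C5-C4. No atom enters or leaves, so reactant and product are isomers, and this is the electrocyclic ring opening of a cyclobutene.

How high is the saddle point between these two structures?

Each number in a solvent rests on single points at the gas-phase geometries, in electronic energy at B3LYP-D3(BJ)/def2-SVP, and is set against the gas phase; the barrier is counted from the minimum at the reactant end of the path; up to 0.5 kcal/mol counts as about the same. This saddle point belongs to the one step that joins the ring to the open chain. The calculation finds for the ring opening a barrier of 24.6 kcal/mol in the gas phase. Of the four bonds in play, C5-C6 is the one that breaks. With the conductor-like model, acetonitrile leaves the barrier unchanged to the tenth of a kcal/mol; toluene leaves it unchanged to the tenth of a kcal/mol: both count as about the same as in the gas phase. The oxygen stays bonded to C5 on both sides of the step. With SMD, acetonitrile leaves the barrier unchanged to the tenth of a kcal/mol; toluene raises it by 0.3 kcal/mol: both count as about the same as in the gas phase. For each solvent the two continuum models, the conductor-like one and SMD, give barriers within 0.5 kcal/mol of each other. Charges are IAO charges. The labelled atoms are C3, C4, C5 and C6, the ring carbons of the reactant as drawn, and the bonds that change at them are C5-C6, C5-C4, C3-C6 and C4-C3. At the transition state the labelled atoms bear 0.12 e more charge, signs aside, than at the reactant end of the path. Take 100 steps computed alike whose labelled atoms bear over 0.10 e more charge, signs aside, at the transition state: acetonitrile in the conductor-like model lowers the barrier in 64 of them, leaves it about the same in 20 and raises it in 16; this step is among the 20 with about the same barrier; in SMD acetonitrile leaves this step's barrier about the same.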